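Bonds to sort out in `O=[C:3](O)[CH:8](O)[C:2]#[CH:5]>>O=[C:3](O)[CH:5]=[C:2]=[CH:8]O`: C3-C5 has to be made and C8-C3 has to be broken. The steps of its class are taken from two public data sets and computed anew: those in which the same pattern of bonds between the same elements forms, breaks and changes in order.

Start with the reactant as drawn. It is a small neutral acid, an open chain of four carbons with no ring and no formal charge anywhere. C3 is the carboxyl carbon: it carries one doubly bonded oxygen and one hydroxyl oxygen, and its single carbon neighbour is C8. C8 is a saturated carbon with four different partners: C3, a hydroxyl group, a hydrogen and the alkyne carbon C2. C2 has no hydrogen and is joined to C8 by a single bond and to C5 by a triple bond. C5 is the end of the chain, a terminal alkyne carbon with one hydrogen on it.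

So the whole carboxyl group has to change its carbon: it starts on C8 and has to land on C5, the atom two bonds along the chain. The group's two oxygens stay on C3 throughout, and no hydrogen changes its carbon. At the saddle point, C3, C8, C2 and C5 form a ring of four atoms.

What is new in the product is the bond from C3 to C5 and a pair of adjacent double bonds meeting at C2: C8-C2 rises to a double bond, and C2-C5, a triple bond in the reactant, is a double bond here. That makes the product an allene. C5 now bears the carboxyl group and its hydrogen, and C8 bears its hydroxyl group and its hydrogen.

The geometries come from B3LYP-D3(BJ)/def2-SVP; the barriers, electronic energies in the gas phase, count from the minimum at the reactant end of the path. 73.7 kcal/mol at B3LYP/def2-SVP, 72.6 kcal/mol at B3LYP-D3(BJ)/def2-SVP: this step's barrier moves by -1.1 kcal/mol between the two. The class's own record, 32 steps computed alike: a median move of -0.9 kcal/mol, eight of ten from -1.7 kcal/mol to -0.5 kcal/mol: this step lies inside that span. The barrier at B3LYP/def2-SVP with the class's median added came within 0.8 kcal/mol of the barrier at B3LYP-D3(BJ)/def2-SVP in eight of ten or more of these steps: allow for as much on a next step of the class. This step's own sum, 72.8 kcal/mol, misses its barrier at B3LYP-D3(BJ)/def2-SVP by 0.2 kcal/mol: within the allowance; without the median added the miss is 1.1 kcal/mol; this step is one of the 32 steps counted.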